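`N#Cc1ccc([C:2]2=[C:10](F)[C:5](=[O:6])[C:7](=[O:9])[O:1]2)cc1`

Start with what you can read off the drawing. The reactant holds a five-membered ring with one oxygen in it. C2 carries an aryl ring with a cyano group in the para position, and C2 is double-bonded to C10, which bears the fluorine. C10 is bonded to C5, a carbonyl carbon with O6. C5 is bonded to C7, a second carbonyl carbon with O9. C7 is joined to the ring oxygen O1, and O1 closes the ring back to C2.

Here is the step: `N#Cc1ccc([C:2]2=[C:10](F)[C:5](=[O:6])[C:7](=[O:9])[O:1]2)cc1>>N#Cc1ccc([C:2]([C:10](F)=[C:5]=[O:6])=[O:1])cc1.[C-:7]#[O+:9]`.

The step drawn here, read from left to right, is a loss of carbon monoxide from a furan-2,3-dione to an alpha-oxoketene.

Two bonds break, O1-C7 and C7-C5, and C7 leaves with O9 as carbon monoxide. In the open fragment O1-C2 rises to a double bond, C10-C2 drops to a single bond and C5-C10 rises to a double bond, and in the carbon monoxide C7-O9 rises to a triple bond.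

What should you expect from the structures alone? The forecaster reasoned that nothing would attack and that the ring would simply fragment. The forecaster pictured one push of electrons starting from a lone pair on O1. It expected the electron pair of C7-C5 to stay on C7 as the lone pair of carbon monoxide. It reasoned that this flow would begin with the stretching of O1-C7. C7-C5 was thought to lag until that push was under way. The forecaster concluded that O1-C7 would change before C7-C5 and that the path would run in two stages through one transition state. The forecaster reasoned that both bonds would have to give way before carbon monoxide repaid anything, so the transition state should be central. It argued that this bond breaking would set the height of the barrier.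

Now to the calculation: here the level is B3LYP-D3(BJ)/def2-SVP in the gas phase, energies are told in electronic energy and a barrier is measured from the minimum at the reactant end of the path, save where something else is named. The bond orders are of Wiberg's kind, in the IAO basis. Keep your eye on O1-C7 and C7-C5. The point at 26% of the stretch of the path in which the bonds change has an electronic energy at B3LYP-D3(BJ)/def2-SVP in the gas phase of 25.9 kcal/mol above the minimum at the reactant end of the path, with 1.88 Å for O1-C7 (bond order 0.45), 1.75 Å for C7-C5 (0.70).

Which of the two bonds moves sooner? The blind forecast that O1-C7 would change before C7-C5 along the path holds: along the path O1-C7 changes before C7-C5. O1-C7 has made half of its change by 23% of the stretch of the path in which the bonds change, and C7-C5 has made half of its change by 45% of that stretch.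

Where does the transition state lie? The transition state comes at 61% of that stretch. The blind forecast that the transition state would be central does not hold: the two breaking bonds have made 79% of their change in bond order at the transition state, on average: by that measure (under 40% early, over 60% late) it is late; where it lies on the way, in per cent of the stretch, is another measure.

How many stages does the path have? The blind forecast that the path would run in two stages does not hold: the path has a single stage.

And how high is the barrier? The calculation gives a 32.5 kcal/mol barrier at ωB97M-V/def2-TZVP//B3LYP-D3(BJ)/def2-SVP in the gas phase, in electronic energy, above the minimum at the reactant end of the path. Beside it stands a 35.1 kcal/mol barrier at B3LYP-D3(BJ)/def2-SVP in the gas phase, in electronic energy, above the minimum at the reactant end of the path. The blind forecast of 35.0 kcal/mol for the barrier in electronic energy above the minimum at the reactant end of the path at B3LYP-D3(BJ)/def2-SVP in the gas phase came out 0.1 kcal/mol too low, which counts as a hit.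

Look once more at O1-C7 and C7-C5. The point at 99% of the stretch of the path in which the bonds change has an electronic energy at B3LYP-D3(BJ)/def2-SVP in the gas phase of 32.9 kcal/mol above the minimum at the reactant end of the path, with 2.53 Å for O1-C7 (bond order 0.06), 2.72 Å for C7-C5 (0.05). The point at 99% of that stretch is not the path's end: its energy stands 5.4 kcal/mol above the minimum at the product end of the path. For the whole step the calculation finds a reaction energy of 27.5 kcal/mol at B3LYP-D3(BJ)/def2-SVP in the gas phase, in electronic energy, between the minima at the two ends of the path.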